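`CC(C)[C:9]#[N+:7][O-:8].COC[CH:5]=[CH2:1]>>COC[C@@H:5]1[C:9](C(C)C)=[N:7][O:8][CH2:1]1`

`Cl[C:9]#[N+:7][O-:8].COC[CH:5]=[CH2:1]>>COC[C@H:5]1[C:9](Cl)=[N:7][O:8][CH2:1]1`

One class holds both reactions shown: taken from left to right as drawn, either one is a 1,3-dipolar cycloaddition of a nitrile oxide to an alkene.

One thing separates the two reactions: the group on C9, an isopropyl group in the isopropyl member and a chlorine atom in the chloro member. The left-hand side of each holds two separate molecules. One is the nitrile oxide, a chain of C9, N7 and O8 with a triple bond between C9 and N7, a formal positive charge on N7 and a formal negative charge on O8. The other is the same alkene in both members, with a double bond between C5 and C1, a methylene end at C1 and a methoxymethyl group on C5. The right-hand side holds one molecule, with a ring of five atoms: C9, N7, O8, C1 and C5. Two bonds are new there, C9-C5 and O8-C1. C9-N7 drops to a double bond, C5-C1 drops to a single bond, and the formal charges on N7 and O8 are gone. The changed group stands on C9 on both sides, so on an atom whose bonds change: at the carbon end of the nitrile oxide on the left, on a ring carbon on the right.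

For both members the reaction energy is taken between the separate, relaxed molecules of the two sides, right-hand side less left-hand side; a difference of 1.0 kcal/mol or less is too close to call; above that, the lower reaction energy is the more negative or less positive one; reactants and products keep the structures optimised at B3LYP-D3(BJ)/def2-SVP, at whichever level their energy is computed; what is compared throughout is the electronic reaction energy in the gas phase. The isopropyl member's reaction energy at B3LYP/def2-SVP amounts to -36.6 kcal/mol, the chloro member's to -49.1 kcal/mol: a difference of 12.5 kcal/mol, and the chloro member lies lower. At B3LYP-D3(BJ)/def2-SVP the isopropyl member shows a reaction energy of -44.1 kcal/mol, the chloro member one of -55.2 kcal/mol; the difference comes to 11.1 kcal/mol, and the lower value belongs to the chloro member. On paper, the chloro member's reaction forwards and the isopropyl member's backwards add up to an exchange, whose energy is the chloro member's reaction energy less the isopropyl member's. Between B3LYP/def2-SVP and B3LYP-D3(BJ)/def2-SVP the shifts in reaction energy are -7.5 kcal/mol for the isopropyl member, -6.1 kcal/mol for the chloro member; the difference between the two changes by 1.4 kcal/mol, from -12.5 kcal/mol to -11.1 kcal/mol. From 961 reactions of this class 865 pairs were formed and counted: this change of level shifts a reaction energy by 7.4 kcal/mol and the difference within a pair by 0.6 kcal/mol, median sizes; in eight pairs out of ten the difference changes by at most 1.3 kcal/mol; 597 pairs can be ranked at B3LYP/def2-SVP, and at B3LYP-D3(BJ)/def2-SVP the ranking is unchanged in 528, reversed in 8 and lost, as too close, in 61; that count includes this pair. Given a further pair from this class, the difference at B3LYP-D3(BJ)/def2-SVP can be put equal to the one at B3LYP/def2-SVP, a rule that is off by 1.3 kcal/mol or less eight times out of ten; of the 597 ranked pairs the ranking survives in 528; single reaction energies are shifted at least twice as much, 7.4 kcal/mol against 0.6 kcal/mol in the median; agreement between the two settings is counted; the accuracy of either level is a separate matter. For this pair the rule is off by 1.4 kcal/mol, a miss outside the 1.3 kcal/mol that covers eight pairs in ten; the ranking is the same both times: the chloro member lies lower at B3LYP/def2-SVP and at B3LYP-D3(BJ)/def2-SVP.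

How often such an estimate holds was counted on some computed cases of the class; for further cases it may hold less often.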